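`CC(C)(C)[N+:2](=[CH2:7])[O-:5].NC(=O)[CH:4]=[CH2:8]`

A tert-butyl group sits on N2 and a carbamoyl group sits on C4 in the reaction `CC(C)(C)[N+:2](=[CH2:7])[O-:5].NC(=O)[CH:4]=[CH2:8]>>CC(C)(C)[N:2]1[CH2:7][CH2:8][C@@H:4](C(N)=O)[O:5]1`. On the left, N2 carries a formal positive charge and is double-bonded to the methylene carbon C7. It also holds O5, which carries a formal negative charge. The reacting ends of the dipole are C7 and O5, with N2 and its tert-butyl group in the middle of the chain. In the alkene, C8 is the unsubstituted methylene end, and C4 is the carbon that bears the carbamoyl group.

The step drawn here, read from left to right, is a 1,3-dipolar cycloaddition of a nitrone to an alkene.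

Reading across the arrow, C7-C8 forms and O5-C4 forms, so the oxygen ends up on the carbon with the carbamoyl group. C7-N2 drops to a single bond, C8-C4 drops to a single bond, and the formal charges on N2 and O5 are gone. Going round the drawn product, the ring runs N2, C7, C8, C4, O5 and back to N2, five atoms in all. C4 is now a stereocentre. The transition state on this path is exo, and s-cis at the carbonyl group on C4.

For what comes next, here the level is B3LYP-D3(BJ)/def2-SVP in the gas phase, energies are told in electronic energy and a barrier is measured from the complex of the two partners, save where something else is named. Likewise, the bond orders are of Wiberg's kind, in the IAO basis and the charges are IAO charges. What separates C7 from C8, and O5 from C4, on the climb? At 25% of the stretch of the path in which the bonds change, the electronic energy at B3LYP-D3(BJ)/def2-SVP in the gas phase is 8.3 kcal/mol above the complex of the two partners, with C7-C8 at 2.31 Å (bond order 0.21), O5-C4 at 2.39 Å (0.14).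

Where does the transition state lie on this stretch? 44% of the stretch of the path in which the bonds change lies before the transition state. The calculation finds a barrier that comes to 11.6 kcal/mol in electronic energy above the complex of the two partners at B3LYP-D3(BJ)/def2-SVP in the gas phase. Beside it stands a barrier that comes to 15.1 kcal/mol in electronic energy above the complex of the two partners at ωB97M-V/def2-TZVP//B3LYP-D3(BJ)/def2-SVP in the gas phase.

How far have the two forming bonds come at that saddle point? At the transition state the two forming bonds stand, on average, at 39% of their change in bond order; under 40% counts as early and over 60% as late, so it is early; the per cent of the stretch measures something else, the place on the way.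

Which of C7-C8 and O5-C4 has come further there? C7-C8 is further along than O5-C4 at the transition state.

Do C7-C8 and O5-C4 change together, or one after the other? Along the path C7-C8 changes before O5-C4. In numbers, C7-C8 is half changed at 44% of the stretch of the path in which the bonds change, and O5-C4 is half changed at 63% of that stretch. The path runs in one stage.

Past the saddle point, what do C7-C8 and O5-C4 show? At 49% of the stretch of the path in which the bonds change, the electronic energy at B3LYP-D3(BJ)/def2-SVP in the gas phase is 10.9 kcal/mol above the complex of the two partners, with C7-C8 at 1.91 Å (bond order 0.60), O5-C4 at 2.22 Å (0.35). From the point at 49% of that stretch the energy has 33.3 kcal/mol yet to fall to the minimum at the product end of the path. The step has a -22.4 kcal/mol reaction energy in electronic energy between the minima at the two ends of the path at B3LYP-D3(BJ)/def2-SVP in the gas phase.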